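`C[C:1](=[CH2:9])[CH2:4][N+:7](C)(C)[O-:8]`

Begin at the reactant end of the path, before any bond has started to change. N7 carries a formal positive charge and four single bonds: to two methyl groups, to C4 and to O8. O8 carries a formal negative charge and is bonded to N7 alone. C4 is a methylene carbon bonded to N7 and to C1. C1 bears a methyl group and a double bond to C9, and C9 is a methylene end.

The step as drawn runs `C[C:1](=[CH2:9])[CH2:4][N+:7](C)(C)[O-:8]>>C[C:1]([CH2:9][O:8][N:7](C)C)=[CH2:4]`. As drawn, from left to right, this step is a [2,3]-Meisenheimer rearrangement of an allylic amine oxide.

On the right-hand side O8 is bonded to C9 and to N7, N7 has lost C4, and both formal charges are gone. C1 now carries its double bond to C4. The methyl group on C1 and the two methyl groups on N7 stand unchanged on both sides of the arrow. Reading the two sides against each other: C9-O8 forms, C4-N7 breaks, C9-C1 drops to a single bond and C1-C4 rises to a double bond.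

What the drawing leaves open is where along the path the transition state lies, how high it stands, and in what sequence the bonds change. Unless something else is named, an energy here is an electronic energy at B3LYP-D3(BJ)/def2-SVP in the gas phase and a barrier is counted from the minimum at the reactant end of the path. By bond order is meant the Wiberg bond order in the IAO basis, by charge the IAO charge.

Take the two bonds drawn as forming and breaking, C9-O8 and C4-N7. How long are they on the way to the transition state? 25% into the stretch of the path in which the bonds change, the electronic energy at B3LYP-D3(BJ)/def2-SVP in the gas phase stands at 10.0 kcal/mol above the minimum at the reactant end of the path; C9-O8 is 2.51 Å long (bond order 0.13), C4-N7 is 1.86 Å long (0.58).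

The transition state is the next thing to place on the path. Where does it lie? The transition state comes at 48% of the stretch of the path in which the bonds change. The two forming and breaking bonds have made 45% of their change in bond order at the transition state, on average: by that measure (under 40% early, over 60% late) it is central; where it lies on the way, in per cent of the stretch, is another measure.

How high does it stand? The calculation gives a barrier of 12.0 kcal/mol above the minimum at the reactant end of the path, in electronic energy at B3LYP-D3(BJ)/def2-SVP in the gas phase. Beside it stands a barrier of 22.7 kcal/mol above the minimum at the reactant end of the path, in electronic energy at ωB97M-V/def2-TZVP//B3LYP-D3(BJ)/def2-SVP in the gas phase.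

Now the sequence. Do C9-O8 and C4-N7 change together or one after the other? Along the path C4-N7 changes before C9-O8. C4-N7 has made half of its change by 38% of the stretch of the path in which the bonds change, and C9-O8 has made half of its change by 65% of that stretch. The path has a single stage.

Past the transition state the same two pairs of atoms come back into view: C9 with O8, and C4 with N7. How long are their bonds on the far side? 98% into the stretch of the path in which the bonds change, the electronic energy at B3LYP-D3(BJ)/def2-SVP in the gas phase stands at 2.6 kcal/mol below the minimum at the reactant end of the path; C9-O8 is 1.49 Å long (bond order 0.88), C4-N7 is 2.57 Å long (0.04).

At 98% of that stretch the path is not yet at its end: the energy there lies 15.4 kcal/mol above the minimum at the product end of the path. The step comes out with a -18.0 kcal/mol reaction energy between the minima at the two ends of the path, in electronic energy at B3LYP-D3(BJ)/def2-SVP in the gas phase.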